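`Clc1ccccc1[C:9]#[N+:7][O-:3].C[C:4]#[C:1]Br`

A student asks: when only the group on C1 of the alkyne changes, what changes along with the barrier?

Let us make that one pointed question: among the quantities we can inspect for these five members, which one goes with the height of the barrier? We begin with a drawing. Take the bromo member: `Clc1ccccc1[C:9]#[N+:7][O-:3].C[C:4]#[C:1]Br>>C[c:4]1[c:9](-c2ccccc2Cl)[n:7][o:3][c:1]1Br`. Read the left-hand reactant, `[O-:3][N+:7]#[C:9]c1ccccc1Cl`, from its reacting end. C9 is triple-bonded to N7, N7 carries O3, and C9 also holds a benzene ring with a chlorine beside the point of attachment. The partner, `C[C:4]#[C:1]Br`, is an alkyne whose C4 holds a methyl group and whose C1 holds bromine. Two bonds form, C9-C4 and O3-C1, and the atoms C9, N7, O3, C1 and C4 end up in one ring. At the transition state the reacting atoms form a ring of five atoms, in every member of the series.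

What differs? The left-hand reactant and the methyl group on C4 stay the same from member to member. The change sits on C1 itself, a reacting atom, the carbon that takes up O3. We can sort the members by the atom bound to C1. In the methoxy member, `CC#COC`, that atom is oxygen, and in the methylthio member, `CC#CSC`, it is sulfur; each of these atoms carries a methyl group in turn. In the trifluoromethyl member, `CC#CC(F)(F)F`, and the hydroxymethyl member, `CC#CCO`, it is carbon. The bromo member has a halogen there.

Now the heights. Here the level is ωB97M-V/def2-TZVP//B3LYP-D3(BJ)/def2-SVP in the gas phase, the energies are given in electronic energy and a barrier is counted from the separated molecules, unless something else is named. How high is the climb for each member? In rising order of the barrier in electronic energy above the separated molecules at ωB97M-V/def2-TZVP//B3LYP-D3(BJ)/def2-SVP in the gas phase: the hydroxymethyl member, 13.1 kcal/mol; the methoxy member, 14.8 kcal/mol, and the trifluoromethyl member, 14.8 kcal/mol, about the same; the methylthio member, 16.5 kcal/mol, and the bromo member, 17.3 kcal/mol, about the same. The members cover a range of 4.2 kcal/mol between the lowest and the highest value of the barrier in electronic energy above the separated molecules at ωB97M-V/def2-TZVP//B3LYP-D3(BJ)/def2-SVP in the gas phase in the series.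

Take the reaction energy of each member next. In rising order of the reaction energy in electronic energy between the separate, relaxed molecules of the two sides at ωB97M-V/def2-TZVP//B3LYP-D3(BJ)/def2-SVP in the gas phase: the methoxy member, -92.9 kcal/mol; the bromo member, -84.9 kcal/mol; the hydroxymethyl member, -82.4 kcal/mol, and the methylthio member, -81.7 kcal/mol, and the trifluoromethyl member, -81.4 kcal/mol, about the same. Does the reaction energy go along with the barrier here? Among the five members, in three of the five pairs that differ in both, the lower barrier in electronic energy above the separated molecules at ωB97M-V/def2-TZVP//B3LYP-D3(BJ)/def2-SVP in the gas phase goes with the higher reaction energy between the separate, relaxed molecules of the two sides, in the other two with the lower: the two do not go one way together; in three further pairs the barrier differs though the reaction energy does not.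

Now the two forming bonds. For this part, bond orders are Wiberg bond orders in the IAO basis and charges are IAO charges, at B3LYP-D3(BJ)/def2-SVP. How far have they come at the saddle point? The transition state is early in all five members. On average the two forming bonds stand at 20% of their change in bond order at the transition state of the hydroxymethyl member, and on average the two forming bonds stand at 17% of their change in bond order at the transition state of the methoxy member. How evenly do the two bonds change? In rising order of the synchronicity at the transition state: the methylthio member, 0.75, and the methoxy member, 0.77, about the same; the hydroxymethyl member, 0.84; the bromo member, 0.93, and the trifluoromethyl member, 0.95, about the same. Two members can be told apart here: C9-C4 and O3-C1 are about equally far along at the transition state of the bromo member, and at the transition state of the trifluoromethyl member, C9-C4 and O3-C1 are about equally far along.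

Then come the charges on the alkyne carbons, beginning with C4, the carbon that meets C9. In rising order of the charge on C4 at the transition state: the methoxy member, -0.15 e; the bromo member, -0.07 e, and the hydroxymethyl member, -0.07 e, and the methylthio member, -0.07 e, about the same; the trifluoromethyl member, -0.01 e. Does the charge on C4 at the transition state go along with the barrier? Among the five members, in three of the six pairs that differ in both, the lower barrier in electronic energy above the separated molecules at ωB97M-V/def2-TZVP//B3LYP-D3(BJ)/def2-SVP in the gas phase goes with the more negative charge on C4 at the transition state, in the other three with the less negative: the two do not go one way together; in two further pairs the barrier differs though that charge does not.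

Next comes C1, the carbon that bears the group that varies. In rising order of the charge on C1 at the transition state: the methylthio member, -0.21 e; the bromo member, -0.17 e; the trifluoromethyl member, -0.09 e; the hydroxymethyl member, -0.02 e; the methoxy member, 0.16 e. Does the charge on C1 at the transition state go along with the barrier? Among the five members, in seven of the eight pairs that differ in both, the lower barrier in electronic energy above the separated molecules at ωB97M-V/def2-TZVP//B3LYP-D3(BJ)/def2-SVP in the gas phase goes with the more positive charge on C1 at the transition state, in the other one with the more negative.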